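`C[c:2]1[n:9][n:4][cH:1][n:3][n:10]1.CC[C:8](C(=O)OC)=[CH2:6]>>CC[C@@:8]1(C(=O)OC)[C@@:2]2(C)[N:9]=[N:4][C@H:1]([N:3]=[N:10]2)[CH2:6]1`

`C[c:2]1[n:9][n:4][cH:1][n:3][n:10]1.COC(=O)[C:8](OC(C)=O)=[CH2:6]>>COC(=O)[C@:8]1(OC(C)=O)[C@@:2]2(C)[N:9]=[N:4][C@H:1]([N:3]=[N:10]2)[CH2:6]1`

One class holds both reactions shown: taken from left to right as drawn, either one is a Diels-Alder reaction of an azine with an alkene or allene.

The two reactions differ in one group: the ethyl member has an ethyl group on C8, and the acetoxy member has an acetoxy group there, attached through its oxygen. Two molecules stand on the left-hand side of each reaction. One is common to both members: a six-membered ring of four nitrogens and two carbons, with a methyl group on C2 and a hydrogen on C1. The other is an alkene, with a methylene end at C6 and the methyl ester group on C8 beside the changed group. One molecule stands on the right-hand side, a bicycle with C2 and C1 as its bridgeheads, linked by three bridges of two atoms each: N9 and N4, N10 and N3, C8 and C6. In both members, two bonds form, C2-C8 and C1-C6. C8-C6 drops to a single bond. C2-N9, C2-N10, N3-C1 and N4-C1 each drop to a single bond, while N9-N4 and N10-N3 each rise to a double bond. Every pair of atoms bonded on the left-hand side remains bonded on the right-hand side, so no bond breaks. The changed group sits directly on C8, an atom whose bonds change. On the left-hand side, C8 is an alkene carbon; on the right-hand side, it is a ring carbon bonded to C2 and C6.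

The level B3LYP-D3(BJ)/def2-SVP and electronic energy are common to the four reaction energies; the structures of reactants and products were optimised once, in the gas phase, and both media use them; two reaction energies within 1.0 kcal/mol of each other are too close to call; otherwise the more negative one is named as the lower; both reaction energies are defined alike: the difference between the separate, relaxed molecules of the two sides, with the left-hand side subtracted.

The ethyl member's reaction energy in the gas phase amounts to -18.6 kcal/mol, the acetoxy member's to -20.6 kcal/mol: the acetoxy member is lower in reaction energy by 2.0 kcal/mol.

Taken in a conductor-like polarizable continuum model of toluene, the reaction energy is -17.9 kcal/mol in the ethyl member's case and -19.4 kcal/mol in the acetoxy member's; the two differ by 1.5 kcal/mol, with the acetoxy member the lower.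

The difference, the acetoxy member's reaction energy less the ethyl member's, is itself a reaction energy: that of a formal exchange, the acetoxy member's reaction run forwards and the ethyl member's run backwards.

As the medium changes, the ethyl member's reaction energy shifts by +0.7 kcal/mol, the acetoxy member's by +1.2 kcal/mol; the difference reads -2.0 kcal/mol in the gas phase and -1.5 kcal/mol in the conductor-like model of toluene and so changes by 0.5 kcal/mol.

For this class the count runs over 319 pairs, which draw on 277 reactions: by size, reaction energies shift by 0.9 kcal/mol in the median and differences change by 0.4 kcal/mol; eight in ten differences change by no more than 0.7 kcal/mol; of 233 pairs with a lower member in the gas phase, that member is still the lower in the conductor-like model of toluene in 217, the other one in none, and the call is too close in 16; this pair is one of the pairs counted for the class.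

In the case of one more pair from this class, take the difference as it stands in the gas phase and use that value in the conductor-like model of toluene: eight pairs out of ten stay within 0.7 kcal/mol; in 217 of the 233 ranked pairs the lower member stays the same; one reaction energy alone shifts by 0.9 kcal/mol in the median, at least double the 0.4 kcal/mol of a difference; the accuracy of the continuum model is not what these counts test.

This pair's own difference changes by 0.5 kcal/mol between the two settings, within the rule's 0.7 kcal/mol; and the acetoxy member keeps the lower reaction energy from the gas phase to the conductor-like model of toluene.

How often such an estimate holds was counted on some computed cases of the class; for further cases it may hold less often.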